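`C[C:5](C)=[C:7](O)[C:9](N)=[O:4]`

Two methyl groups sit on C5, a hydroxyl group sits on C7, and an amino group and a doubly bonded oxygen, O4, sit on C9 in `C[C:5](C)=[C:7](O)[C:9](N)=[O:4]>>C[C:5]1(C)[O:4][C:9](N)=[C:7]1O`. The class of this step gathers steps that start from one molecule, drawn from a public data set and recomputed alike, in each of which, as here, a carbon-oxygen bond forms, a carbon-carbon single bond becomes a double bond, a carbon-carbon double bond becomes a single bond and a carbon-oxygen double bond becomes a single bond. The class takes in which changing bonds share an atom and leaves out all else in a structure; in size the members go up to 9 non-hydrogen atoms. The reactant is an open-chain enol and a primary amide at once: C5 and C7 share the carbon-carbon double bond, C7 is joined by a single bond to C9, and C9 carries the carbonyl oxygen O4. C5 and O4 have no bond to each other in the reactant; they stand at the two ends of a chain of four atoms, C5, C7, C9 and O4. The one new bond, C5-O4, joins these ends. C7-C5 drops to a single bond, C7-C9 rises to a double bond, and C9-O4 drops to a single bond. At the saddle point the reacting atoms form a ring of four atoms. The product holds a new ring of four atoms closed through an ether oxygen; C5 now bears O4 along with its two methyl groups, while the hydroxyl group on C7 and the amino group on C9 stand on the ring's carbon-carbon double bond. The geometries come from B3LYP-D3(BJ)/def2-SVP; the barriers, electronic energies in the gas phase, count from the minimum at the reactant end of the path. From M06-2X/def2-TZVP to ωB97M-V/def2-TZVP this step's barrier goes from 63.7 kcal/mol to 60.7 kcal/mol: by -3.0 kcal/mol. Eight of ten of the 123 steps of its class computed alike show a move between -3.0 kcal/mol and -2.0 kcal/mol, with a median of -2.5 kcal/mol: this step lies at the lower edge of that span. A next step of this class computed alike: its barrier at M06-2X/def2-TZVP plus the class's median, give or take 0.5 kcal/mol, is what to expect at ωB97M-V/def2-TZVP: it held in eight of ten or more of these steps. On this step itself the barrier at M06-2X/def2-TZVP lies 3.0 kcal/mol from the one at ωB97M-V/def2-TZVP; the median added brings it to 61.2 kcal/mol, 0.5 kcal/mol away: within the allowance. The 123 steps counted include this step.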